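The forecaster could see the structures and the bonds that change, and it could see no number of the calculation. The reaction as drawn is `CC(C)[C:3](COC/[CH:4]=[CH:8]/[CH:9]=[CH2:5])=[CH2:2]>>CC(C)[C@:3]12COC[C@H:4]1[CH:8]=[CH:9][CH2:5][CH2:2]2`.

As drawn, from left to right, this step is an intramolecular Diels-Alder reaction.

What do the structures show? The reactant is an open chain. Carbons C4, C8, C9 and C5 carry two double bonds in a row, and a third double bond joins C3 and C2. An isopropyl group sits on C3, and a methylene, an oxygen and a methylene link C3 to C4. The two new bonds are C5-C2 and C4-C3. C9-C8 rises to a double bond, while C5-C9, C8-C4 and C2-C3 each drop to a single bond. The product has a six-membered ring fused to a five-membered ring that holds the oxygen.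

How high should the barrier be? The forecaster reasoned that neither reacting unit carried an activating group. It concluded that the reaction would rely on the tether for its help. The tether should lower the barrier somewhat, and the quaternary centre forming at C3 should raise it somewhat.

How long should the forming bonds be at the saddle point? The forecaster reasoned that the tether would pull C4 toward C3. The quaternary centre forming at C3 should push the other way. The forecaster concluded that the two distances would end up close in length.

Where on the path should the transition state sit? The forecaster assumed that the two bonds would be roughly half formed. It pictured the four-carbon unit as partway to its product geometry. The forecaster concluded that the transition state would be central.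

Now the calculation, beginning with the saddle point itself. The optimised structure has a single imaginary frequency of 473i cm-1, and the path has a single stage. Its ring fusion is cis.

Next comes the height of the climb. Throughout, unless something else is named, an energy here is a free energy (low modes after Grimme, 1 atm) at ωB97M-V/def2-TZVP on geometries from B3LYP-D3(BJ)/def2-SVP in the gas phase and a barrier is counted from the minimum at the reactant end of the path. The calculation gives a barrier of 27.3 kcal/mol in free energy (low modes after Grimme, 1 atm) above the minimum at the reactant end of the path at ωB97M-V/def2-TZVP//B3LYP-D3(BJ)/def2-SVP in the gas phase. The blind forecast of 30.0 kcal/mol for the barrier in free energy (low modes after Grimme, 1 atm) above the minimum at the reactant end of the path at ωB97M-V/def2-TZVP//B3LYP-D3(BJ)/def2-SVP in the gas phase was 2.7 kcal/mol too high.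

Between reactant and product the path has a -32.7 kcal/mol reaction energy in free energy (low modes after Grimme, 1 atm) between the minima at the two ends of the path at ωB97M-V/def2-TZVP//B3LYP-D3(BJ)/def2-SVP in the gas phase.

The forming bonds come next. The saddle point has C5-C2 at 2.17 Å at the transition state. The forecast of 2.22 Å for C5-C2 was 0.05 Å too long, which counts as a hit. For the other new bond, the computed geometry has C4-C3 at 2.34 Å. The forecast of 2.28 Å for C4-C3 was 0.06 Å too short, which counts as a hit. In the finished ring the calculation places C5-C2 at 1.53 Å at the product end of the path and C4-C3 at 1.56 Å.

How far have the bonds come at the saddle point? For this question, bond orders are Wiberg bond orders in the IAO basis and charges are IAO charges, at B3LYP-D3(BJ)/def2-SVP. The new bonds stand at C5-C2 with a bond order of 0.41 at the transition state and C4-C3 with a bond order of 0.29. Along the four-carbon unit the same structure shows C9-C8 with a bond order of 1.39, C5-C9 with a bond order of 1.47 and C8-C4 with a bond order of 1.50. Outside that unit stands C2-C3 with a bond order of 1.49.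

What happens to the charge on the four joining carbons? The path starts from a charge of -0.28 e on C5 at the reactant end of the path and reaches a charge of -0.24 e on C5 at the transition state. On the partner atom it starts from a charge of -0.31 e on C2 at the reactant end of the path and reaches a charge of -0.27 e on C2 at the transition state. At the other new bond there is a charge of -0.14 e on C4 at the reactant end of the path, which stands beside a charge of -0.15 e on C4 at the transition state. Its partner has a charge of 0.01 e on C3 at the reactant end of the path, which stands beside a charge of 0.00 e on C3 at the transition state.

The motion across the saddle point can be divided between the new bonds. C5-C2 makes up 65% of the stretching of the two forming bonds in the imaginary mode, and C4-C3 makes up 35% of the stretching of the two forming bonds in the imaginary mode.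

The last question is the place of the transition state on the path. C5-C2 has made 41% of its change in bond order at the transition state, and C4-C3 has made 30% of its change in bond order. The two forming bonds have made 35% of their change in bond order on average. The blind forecast that the transition state would be central does not hold: this is an early transition state.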